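What does it take to insert the carbon-nitrogen triple bond of a cyano group into the bond between an amine nitrogen and its ethyl group? The reactants are `C=N[C:2]#[N:3]` and `C[NH:6][CH2:1]C`, and the product is the single molecule `C=N/[C:2](=[N:3]/[CH2:1]C)[NH:6]C`. In the first reactant C2 is the carbon of the cyano group and N3 its terminal nitrogen; C2 also carries a nitrogen that is doubly bonded to a methylene group. In the amine, N6 bears a hydrogen, a methyl group and the ethyl group, whose methylene carbon is C1. Setting the two sides next to each other gives the list of changes. N6-C2 forms. C1-N3 forms. C1-N6 breaks. C2-N3, drawn triple in the reactant, is drawn double in the product. N6 keeps its hydrogen and its methyl group on both sides, so the ethyl group is what changes place, from N6 to N3. The four reacting atoms C1, N6, C2 and N3 form a ring of four atoms at the transition state.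

Three questions are open. How long are the three forming and breaking bonds at the saddle point? Which of the two new bonds has come further there? How is C1 held between the nitrogen it leaves and the nitrogen it joins?

For the geometry, the calculation gives N6-C2 at 1.48 Å and C1-N3 at 2.38 Å and C1-N6 at 2.13 Å at the transition state. On the terms used next: charges are IAO charges and bond orders are Wiberg bond orders in the IAO basis, at B3LYP-D3(BJ)/def2-SVP on the data set's geometries. For the two new bonds the calculation finds that at the transition state, C1-N3 is less advanced than N6-C2. In shares of the change, N6-C2 stands at 84% of its change in bond order at the transition state, and C1-N3 stands at 38% of its change in bond order. For the methylene carbon the two contacts are C1-N6 with a bond order of 0.41 and C1-N3 with a bond order of 0.39. The former triple bond appears as C2-N3 with a bond order of 2.05. On the position of the saddle point, the calculation finds that the saddle point is late.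

How high is the barrier, and how do the two sides compare in energy? For all energies, the level is B3LYP-D3/TZVP in the gas phase and the energies are given in electronic energy, unless something else is named; a barrier is counted from the separate reactants, each as the data set optimised it on its own. The RGD1 data set gives the energies, at B3LYP-D3/TZVP; ours, on the set's geometries, are the bond orders and charges, at B3LYP-D3(BJ)/def2-SVP; the set assigned the saddle point to this reaction with a trained classifier, and it reports no path followed from it at a DFT level. For the forward direction the calculation gives a barrier of 69.7 kcal/mol in electronic energy at B3LYP-D3/TZVP in the gas phase (above the separate reactants, each as the data set optimised it on its own). The comparison of the two sides comes out as a -20.1 kcal/mol reaction energy in electronic energy at B3LYP-D3/TZVP in the gas phase (between the molecules of the two sides, each as the data set optimised it on its own). For the way back the calculation gives a reverse barrier of 89.8 kcal/mol in electronic energy at B3LYP-D3/TZVP in the gas phase (above the product as the data set optimised it on its own).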